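`CC(Cl)=[C:2]=[O:8].CO[C:5](C)=[C:6]=O`

C5-C2 and C6-O8 are the two bonds to make in `CC(Cl)=[C:2]=[O:8].CO[C:5](C)=[C:6]=O>>CO[C@@:5]1(C)/[C:2](=C(/C)Cl)[O:8][C:6]1=O`. The step drawn here, read from left to right, is a [2+2] cycloaddition of two ketenes to a 4-alkylidene beta-lactone (the diketene type). On the left stand two ketenes, each a chain of carbon, carbon and oxygen joined by two double bonds. In `CC(Cl)=[C:2]=[O:8]` the central carbon is C2 and its oxygen is O8, while the unlabelled end carbon carries a chlorine and a methyl group. In `CO[C:5](C)=[C:6]=O` the central carbon is C6, with an unlabelled oxygen of its own, and the end carbon is C5, which carries a methoxy group and a methyl group. The right side is one molecule, `CO[C@:5]1(C)[C:6](=O)[O:8]/[C:2]1=C(\C)Cl`, and it holds a four-membered ring of three carbons and one oxygen. C5-C2 forms between the end carbon of the methoxy ketene and the central carbon of the chloro ketene. C6-O8 forms between the other central carbon and the oxygen of the chloro ketene. No bond is lost outright: C5-C6 drops to a single bond and C2-O8 drops to a single bond. C5 now has four single bonds and is drawn as a stereocentre. C6 is the ring carbonyl carbon. C2 carries a double bond out of the ring to the carbon with the chlorine and the methyl group, and that double bond is drawn with a defined geometry. The geometries come from B3LYP-D3(BJ)/def2-SVP and stay the same at both levels; by reaction energy is meant the difference between the separate, relaxed molecules of the two sides; the comparison is of electronic energies in the gas phase. For this step the calculation gives a reaction energy of -47.7 kcal/mol at B3LYP-D3(BJ)/def2-SVP and of -40.9 kcal/mol at B3LYP-D3(BJ)/def2-TZVP, a shift of +6.8 kcal/mol. In this class, with 134 steps counted, the shift has its median at +6.4 kcal/mol; +5.9 kcal/mol to +7.2 kcal/mol holds eight of ten; not among those counted, this step lies inside that span. As to a further step of the class, its reaction energy at B3LYP-D3(BJ)/def2-SVP plus 6.4 kcal/mol stands for the one at B3LYP-D3(BJ)/def2-TZVP, give or take 0.8 kcal/mol, that span's farthest reach from its median; the margin tells how well the one level can stand in for the other in this class, not how accurate either is. For this step the rule yields -47.7 kcal/mol plus 6.4 kcal/mol, that is -41.3 kcal/mol; the calculation at B3LYP-D3(BJ)/def2-TZVP has -40.9 kcal/mol, a gap of 0.4 kcal/mol, inside the margin. B3LYP-D3(BJ)/def2-TZVP puts this step's reaction energy too high: on the same geometries ωB97M-V/def2-TZVP gives -49.1 kcal/mol.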